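Which groups sit on and next to the reacting atoms of this step, `F[B-:3](F)([CH2:2][CH:7]=[CH2:8])[N+:5](Cc1cccnc1)=[CH2:9]>>F[B:3](F)[N:5](Cc1cccnc1)[CH2:9][CH2:8][CH:7]=[CH2:2]`? Boron B3 carries two fluorines, the methylene carbon C2 of the allyl group, and N5. B3 bears the formal negative charge and N5 the formal positive one. Beside its bond to B3, N5 has a double bond to C9, a methylene end with two hydrogens, and a single bond to a methylene group. That methylene group leads to a pyridine ring, which it joins at a carbon separated from the ring nitrogen by one other carbon.

As drawn, from left to right, this step is a transfer of the allyl group from boron to the imine carbon within the adduct of an allylborane with an imine, over a ring of six, giving an aminoborane.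

Which bonds change between the labelled atoms? The allyl group runs from C2 through C7 to C8, and C7 and C8 share its double bond, with C8 as a methylene end. C8-C9 forms, joining the methylene end of the allyl group to the methylene end of the imine. C2-B3 breaks. C7-C2 rises to a double bond, C8-C7 drops to a single bond, and N5-C9 drops to a single bond.

What do the reacting atoms form at the saddle point? C2, B3, N5, C9, C8 and C7 form a ring of six atoms, and its shape is a boat.

What is new in the product, `[CH2:2]=[CH:7][CH2:8][CH2:9][N:5](Cc1cccnc1)[B:3](F)F`? N5 now bears a chain of four carbons, C9, C8, C7 and C2. B3 has three bonds, none of them to carbon, and neither B3 nor N5 carries a formal charge.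

Gas phase, electronic energies, barriers from the reactant at its lowest located minimum; the geometries come from B3LYP-D3(BJ)/def2-SVP.

11.9 kcal/mol at B3LYP-D3(BJ)/def2-SVP, 13.0 kcal/mol at B3LYP-D3(BJ)/def2-TZVP: this step's barrier moves by +1.1 kcal/mol between the two.

In its class the 192 steps computed alike have a median move of +1.4 kcal/mol; eight of ten of those steps lie between +1.0 kcal/mol and +1.9 kcal/mol: this step lies inside that span.

Take what B3LYP-D3(BJ)/def2-SVP gives for the barrier of a next step computed alike, add the class's median, and the result estimates the B3LYP-D3(BJ)/def2-TZVP barrier within an allowance of 0.5 kcal/mol: it held in eight of ten or more of these steps.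

With no median added, this step's two barriers, 11.9 kcal/mol and 13.0 kcal/mol, are 1.1 kcal/mol apart; once the median is added the distance is 0.3 kcal/mol (the sum: 13.3 kcal/mol): within the allowance.

This step is itself among the 192 steps counted.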